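The bonds of this step change in a ring of five reacting atoms at the saddle point, and the step is drawn as `C[S@+:5]([CH2:8][C:7](C1CCC1)=[CH2:4])[CH2-:3]>>C[S:5][CH2:3][CH2:4][C:7](C1CCC1)=[CH2:8]`. Going round that ring, the atoms are C3, S5, C8, C7 and C4.

On the left, S5 carries a positive charge, a methyl group, the negatively charged C3 and the methylene carbon C8. C8 is bonded to C7, and C7 bears the cyclobutyl ring and a double bond to C4. On the right, S5 is neutral and C3 is bonded to C4. So C4-C3 forms and C8-S5 breaks, while C7-C8 rises to a double bond and C4-C7 drops to a single bond. The step drawn here, read from left to right, is a [2,3]-sigmatropic rearrangement of an allylic sulfonium or ammonium ylide.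

Where does the geometry come from? The saddle point and the minima on both sides were optimised at B3LYP-D3(BJ)/def2-SVP in gas phase, and each further level below is a single point on those geometries. How high is the barrier at the geometry's own level, and what energy lies between the two sides? Energies are given in electronic energy at B3LYP-D3(BJ)/def2-SVP in the gas phase, unless something else is named, and a barrier is counted from the reactant at its lowest located minimum. The calculation finds a 2.0 kcal/mol barrier in electronic energy above the reactant at its lowest located minimum at B3LYP-D3(BJ)/def2-SVP in the gas phase. For the two sides it has a -56.0 kcal/mol reaction energy in electronic energy between the separate, relaxed molecules of the two sides at B3LYP-D3(BJ)/def2-SVP in the gas phase.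

What does B3LYP/def2-SVP give for this saddle point? On those geometries the energies yield a 2.5 kcal/mol barrier in electronic energy above the reactant at its lowest located minimum at B3LYP/def2-SVP//B3LYP-D3(BJ)/def2-SVP in the gas phase. Going from B3LYP-D3(BJ)/def2-SVP to B3LYP/def2-SVP//B3LYP-D3(BJ)/def2-SVP, in electronic energy in the gas phase, moves the barrier, counted from the reactant at its lowest located minimum, by 0.5 kcal/mol, which counts as about the same. The two sides come out with a -56.3 kcal/mol reaction energy in electronic energy between the separate, relaxed molecules of the two sides at B3LYP/def2-SVP//B3LYP-D3(BJ)/def2-SVP in the gas phase.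

Another basis set comes next, so what does B3LYP/6-31G(d) give? Here the saddle point has a 3.5 kcal/mol barrier in electronic energy above the reactant at its lowest located minimum at B3LYP/6-31G(d)//B3LYP-D3(BJ)/def2-SVP in the gas phase. Going from B3LYP-D3(BJ)/def2-SVP to B3LYP/6-31G(d)//B3LYP-D3(BJ)/def2-SVP, in electronic energy in the gas phase, raises the barrier, counted from the reactant at its lowest located minimum, by 1.5 kcal/mol. Between the two sides stands a -58.0 kcal/mol reaction energy in electronic energy between the separate, relaxed molecules of the two sides at B3LYP/6-31G(d)//B3LYP-D3(BJ)/def2-SVP in the gas phase.

Two levels remain, and they share a basis set. How high is the barrier at M06-2X/def2-TZVP? The calculation arrives at a 6.8 kcal/mol barrier in electronic energy above the reactant at its lowest located minimum at M06-2X/def2-TZVP//B3LYP-D3(BJ)/def2-SVP in the gas phase. Going from B3LYP-D3(BJ)/def2-SVP to M06-2X/def2-TZVP//B3LYP-D3(BJ)/def2-SVP, in electronic energy in the gas phase, raises the barrier, counted from the reactant at its lowest located minimum, by 4.8 kcal/mol. The two sides are joined by a -52.9 kcal/mol reaction energy in electronic energy between the separate, relaxed molecules of the two sides at M06-2X/def2-TZVP//B3LYP-D3(BJ)/def2-SVP in the gas phase.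

And at PBE0-D3(BJ)/def2-TZVP, the last of the levels? On the same geometries the result is a 6.0 kcal/mol barrier in electronic energy above the reactant at its lowest located minimum at PBE0-D3(BJ)/def2-TZVP//B3LYP-D3(BJ)/def2-SVP in the gas phase. Going from B3LYP-D3(BJ)/def2-SVP to PBE0-D3(BJ)/def2-TZVP//B3LYP-D3(BJ)/def2-SVP, in electronic energy in the gas phase, raises the barrier, counted from the reactant at its lowest located minimum, by 4.0 kcal/mol. For the two sides, the computed value is a -49.6 kcal/mol reaction energy in electronic energy between the separate, relaxed molecules of the two sides at PBE0-D3(BJ)/def2-TZVP//B3LYP-D3(BJ)/def2-SVP in the gas phase.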